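What do you see on the reacting atoms of this reaction, `N/[C:2]([C:9](=[O:5])[OH:6])=[CH:8]/O>>N[C:2](=[C:9]=[O:5])[CH:8](O)[OH:6]`? An amino group sits on C2, and C2 also carries the carboxylic acid group, whose carbon is C9, with O5 as its carbonyl oxygen and O6 as its hydroxyl oxygen. C8 bears a hydroxyl group and one hydrogen, and it is joined to C2 by the double bond of the reactant, an enol. In this step, as in every member of its class, a carbon-oxygen bond forms, a carbon-oxygen bond breaks, a carbon-carbon single bond becomes a double bond and a carbon-carbon double bond becomes a single bond; the members are steps that start from one molecule, all from two public data sets and recomputed here. The sorting looks at the changing bonds and at which of them share an atom, at nothing beyond in the molecule; the members hold up to 10 non-hydrogen atoms. Now name those bonds by their atoms. Which oxygen changes its carbon? It is O6, the hydroxyl oxygen of the acid, and it keeps its hydrogen: C9-O6 breaks and C8-O6 forms. Which carbon-carbon bonds change? C2-C8 drops to a single bond, and in the same step C9-C2 rises to a double bond. What shape do the reacting atoms take at the saddle point? There, four of the five labelled atoms form a ring, namely C2, C8, O6 and C9, and O5 lies outside it. And what is new in the product, `N[C:2](=[C:9]=[O:5])[CH:8](O)[OH:6]`? C8 now carries two hydroxyl groups beside its hydrogen, and C9 stands doubly bonded to both C2 and O5, which makes the product a ketene with the amino group on C2. The geometries come from B3LYP-D3(BJ)/def2-SVP; the barriers, electronic energies in the gas phase, count from the minimum at the reactant end of the path. This step's barrier is 64.5 kcal/mol at B3LYP/def2-SVP and 64.6 kcal/mol at B3LYP-D3(BJ)/def2-SVP: it moves by +0.1 kcal/mol. Over 302 steps of the class, computed alike, that change has a median of -0.4 kcal/mol; its middle eight tenths run from -1.1 kcal/mol to +0.2 kcal/mol: this step lies inside that span. In the median the class hardly moves, by -0.4 kcal/mol: what matters is the allowance; what carries over to a next step computed alike is the barrier at B3LYP/def2-SVP plus the class's median, with an allowance of 0.7 kcal/mol, as an estimate of the barrier at B3LYP-D3(BJ)/def2-SVP: in the class itself that held for eight of ten or more of the steps. Two distances for this step: 0.1 kcal/mol between its barriers at B3LYP/def2-SVP and at B3LYP-D3(BJ)/def2-SVP as they stand, 0.5 kcal/mol once the median is added (64.1 kcal/mol): the latter is within the allowance; on this step the median added makes the miss larger, not smaller. This step is one of the 302 steps counted.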